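`CCO[C@H:9](C)[CH2:5][N+:4](C)(C)[O-:1]`

Start with what sits at the reacting carbons. C9 is a stereocentre and holds an ethoxy group through its oxygen, a methyl group, the hydrogen H9 and the methylene carbon C5. C5 is bonded to N4, which holds two methyl groups and the oxygen O1. As drawn, N4 has a formal positive charge and O1 a formal negative charge: the starting material `CCO[C@H](C)C[N+](C)(C)[O-]` is an amine oxide, with an ether oxygen on the carbon next to the methylene group. The step as drawn is `CCO[C@H:9](C)[CH2:5][N+:4](C)(C)[O-:1]>>CCO[C:9](C)=[CH2:5].C[N:4](C)[OH:1]`. As drawn, from left to right, this step is a Cope elimination.

One molecule goes in and two come out. Read along the connections of the starting material and you meet O1, N4, C5, C9 and H9 in that order, with the charged oxygen at one end of the chain and the hydrogen at the other. Two bonds break and one forms. H9-O1 is the new bond. H9-C9 breaks, and C5-N4 breaks. C9-C5 rises to a double bond. The ethoxy group and the methyl group on C9 take no part in these changes, and the same goes for the two methyl groups on N4. The bond between the nitrogen and the oxygen is drawn single on both sides.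

The products are the enol ether `[CH2:5]=[C:9](C)OCC`, in which C9 bears a double bond to the methylene end C5, and the hydroxylamine `C[N:4](C)[OH:1]`, in which O1 now bears the former H9. Both are neutral, and the stereocentre at C9 is gone.

Both barriers count from the reactant at its lowest located minimum, at B3LYP-D3(BJ)/def2-SVP in the gas phase, with geometries and harmonic frequencies of that level; in this class one molecule passes through the saddle point. Vibrations keep half a quantum each even at absolute zero: the zero-point energy; its change on the way to the saddle point goes into the barrier. In electronic energy 23.7 kcal/mol, with zero-point energy 18.7 kcal/mol: this reaction's correction comes to -5.0 kcal/mol. In the 63 reactions counted for this class the median correction is -4.3 kcal/mol, four in five from -4.8 kcal/mol to -3.5 kcal/mol. Taking 4.3 kcal/mol off the electronic barrier of each of these reactions gave the one with zero-point energy to within 0.8 kcal/mol in at least four cases in five: the margin to keep. Here: 19.4 kcal/mol with the median correction, 18.7 kcal/mol by the calculation: 0.7 kcal/mol apart, inside the margin. B3LYP-D3(BJ)/def2-SVP puts this step's electronic barrier too low: on the same geometries ωB97M-V/def2-TZVP gives 32.6 kcal/mol.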